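Two bonds have to be made in `CCC(=O)[N-:8][N+:9](C)=[CH2:3].c1csc([C:7]#[CH:5])c1>>CCC(=O)[N:8]1[N:9](C)[CH2:3][C:7](c2cccs2)=[CH:5]1`: C3-C7 and N8-C5, and none has to be broken outright. As drawn, from left to right, this step is a 1,3-dipolar cycloaddition of an azomethine imine to an alkyne. The azomethine imine `CCC(=O)[N-:8][N+:9](C)=[CH2:3]` contains a chain of three reacting atoms: C3, N9 and N8. C3 is a methylene end with two hydrogens, double-bonded to N9. N9 bears a methyl group and the formal positive charge, and a single bond links it to N8. N8 bears the formal negative charge and a propanoyl group, whose carbonyl carbon is bonded directly to N8. The alkyne `c1csc([C:7]#[CH:5])c1` has its triple bond between C5 and C7. C5 is the terminal carbon and bears one hydrogen. C7 bears a thiophene ring, attached through the ring carbon next to sulfur. The new C3-C7 bond joins the methylene end to the thiophene-bearing alkyne carbon, and the new N8-C5 bond joins the negatively charged nitrogen to the terminal alkyne carbon. C3-N9 drops to a single bond, and C7-C5 drops to a double bond. The product `CCC(=O)[N:8]1[N:9](C)[CH2:3][C:7](c2cccs2)=[CH:5]1` contains a five-membered ring in the sequence N8, N9, C3, C7, C5. As drawn, it carries no formal charge on N8 or N9. Each barrier stands above the separated molecules; every structure stays as optimised in the gas phase; a solvent model changes the energy alone; the barriers told here are electronic energies, all at B3LYP-D3(BJ)/def2-SVP. For this step a barrier of 10.5 kcal/mol in a conductor-like polarizable continuum model of acetonitrile stands beside one of 9.9 kcal/mol in the SMD (solvation model based on density) continuum model of acetonitrile: a change of -0.6 kcal/mol. Among the steps counted for the class, 207 in all, the median shift of the barrier is -0.7 kcal/mol; eight of ten lie between -1.3 kcal/mol and -0.3 kcal/mol; this step, itself counted, lies within that span. If a further step of this class is in question, to get the barrier in the SMD model of acetonitrile, take 0.7 kcal/mol off the one in the conductor-like model of acetonitrile; the margin on that is 0.6 kcal/mol, the span's greatest distance from the median; the margin is on the shift alone, not on how true either model is; at 0.6 kcal/mol the margin is over half of the median's 0.7 kcal/mol: the rule says which way the barrier shifts rather than how far. This step's barrier by the rule is 10.5 kcal/mol less 0.7 kcal/mol, which is 9.8 kcal/mol, and the calculation in the SMD model of acetonitrile has 9.9 kcal/mol; the gap, 0.1 kcal/mol, lies inside the margin; the barrier in the conductor-like model of acetonitrile, left as it is, lies 0.6 kcal/mol from the value computed in the SMD model of acetonitrile.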